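Look at `CC(C)CC[CH2:7][c:6]1[n:9][o:2][c:8](=O)[o:1]1>>CC(C)CC[CH2:7][N:9]=[C:6]=[O:1].O=[C:8]=[O:2]` and name the bonds that have to be made and broken: C7-N9 forms, and C7-C6, N9-O2 and C8-O1 break. That makes one new bond and three broken ones. Two further bonds change as drawn: C6-O1 rises to a double bond, and O2-C8 rises to a double bond.

What do you start from? You start from a five-membered ring, and you can walk round it atom by atom: C6, N9, O2, C8, O1 and back to C6. C8 carries a carbonyl oxygen that has no label. C6 carries the chain through C7, a methylene end. Behind C7 come two further methylene groups and a carbon with two methyl groups.

Where does the chain go? C7 leaves C6 and lands on N9, the ring neighbour of C6, so the chain moves across by one atom. C7 keeps its two hydrogens, and no hydrogen changes its partner anywhere in this step.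

What becomes of the ring? It opens into two products. C6, N9 and O1 end up in the isocyanate `CC(C)CC[CH2:7][N:9]=[C:6]=[O:1]`, where N9 bears C7 and stands double-bonded to C6, and C6 stands double-bonded to O1. C8 and O2, with the carbonyl oxygen on C8, leave as carbon dioxide, `O=[C:8]=[O:2]`. So the two ring oxygens part company: O1 stays with C6, and O2 goes off with C8.

Now check each atom's neighbours. N9 starts with C6 and O2 and ends with C6 and C7. C6 starts with C7, N9 and O1 and ends with N9 and O1 alone. C8 starts with three oxygen atoms and ends with two. N9-O2 and C8-O1 are the two ring bonds that break, and they flank O2-C8. The remaining broken bond, C7-C6, lies outside the ring. Every structure as drawn is neutral, with no formal charge on any atom.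

How high is the pass between these structures?

Energies are electronic, at B3LYP-D3(BJ)/def2-SVP; the barrier is counted from the minimum at the reactant end of the path; each number in a solvent rests on single points at the gas-phase geometries and is set against the gas phase; 0.5 kcal/mol or less counts as about the same.

For the passage from the ring to the two products, the calculation finds a barrier of 38.3 kcal/mol in the gas phase.

In acetonitrile the conductor-like model raises the barrier by 1.0 kcal/mol and SMD raises it by 1.0 kcal/mol.

In toluene the conductor-like model raises the barrier by 0.5 kcal/mol and SMD raises it by 0.5 kcal/mol: both count as about the same as in the gas phase.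

In the conductor-like model the barrier comes out about the same in acetonitrile and in toluene: 0.5 kcal/mol apart.

Charges are IAO charges.

The labelled atoms are C6, C7, C8, N9, O1 and O2 as drawn: at them C7-N9 forms, C7-C6, N9-O2 and C8-O1 break, and C6-O1 and O2-C8 each rise to a double bond.

The labelled atoms bear 0.34 e more charge, whatever its sign, at the transition state than at the reactant end of the path.

Of every 100 steps computed alike whose labelled atoms bear over 0.10 e more charge, signs aside, at the transition state, acetonitrile in the conductor-like model lowers the barrier in 64, leaves it about the same in 20 and raises it in 16: this step is one of the 16 with the higher barrier; in SMD acetonitrile raises this step's barrier.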